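`CCC[C:8]1=[C:7](C#N)[C:10](=[O:3])[C:5](=[O:2])[O:4]1>>CCC[C:8]([C:7](C#N)=[C:10]=[O:3])=[O:4].[C-:5]#[O+:2]`

`CC(=O)OC[C:8]1=[C:7](C#N)[C:10](=[O:3])[C:5](=[O:2])[O:4]1>>CC(=O)OC[C:8]([C:7](C#N)=[C:10]=[O:3])=[O:4].[C-:5]#[O+:2]`

The pair shown is made of two reactions of a single class: each time, from left to right as drawn, a loss of carbon monoxide from a furan-2,3-dione to an alpha-oxoketene.

The propyl member and the acetoxymethyl member share the same ring and the same bond changes. The left-hand side of each reaction is one molecule, built on a five-membered ring of O4, C5, C10, C7 and C8. C5 and C10 carry the carbonyl oxygens O2 and O3, and C7 carries a cyano group. The right-hand side of each is two molecules: carbon monoxide, made of C5 and O2, and an open-chain alpha-oxoketene. O4-C5 breaks and C5-C10 breaks, and no bond forms between atoms that are apart on the left. In carbon monoxide, C5-O2 rises to a triple bond. In the open-chain molecule, O4-C8 rises to a double bond, giving a ketone at C8. C10-C7 rises to a double bond, giving the ketene unit of C7, C10 and O3, and C7-C8 drops to a single bond.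

The one group changed is the group on C8: a propyl group in the propyl member, and in the acetoxymethyl member a methylene carrying an acetate through its oxygen. On the left it sits on the ring carbon C8, on the right on the ketone carbon C8: on each side, directly on an atom whose bonds change.

In the solvent model no structure is relaxed again: reactants and products stand as optimised in the gas phase; for both members the reaction energy is taken between the separate, relaxed molecules of the two sides, right-hand side less left-hand side; the level B3LYP-D3(BJ)/def2-SVP and electronic energy are common to the four reaction energies; two reaction energies within 1.0 kcal/mol of each other are too close to call; otherwise the more negative one is named as the lower.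

For the reaction energy in the gas phase the calculation returns 23.2 kcal/mol for the propyl member and 22.0 kcal/mol for the acetoxymethyl member; the acetoxymethyl member's reaction energy is the lower of the two, by 1.2 kcal/mol.

Taken in a conductor-like polarizable continuum model of toluene, the reaction energy is 24.6 kcal/mol in the propyl member's case and 21.7 kcal/mol in the acetoxymethyl member's; the difference comes to 2.9 kcal/mol, and the lower value belongs to the acetoxymethyl member.

The difference, the acetoxymethyl member's reaction energy less the propyl member's, is itself a reaction energy: that of a formal exchange, the acetoxymethyl member's reaction run forwards and the propyl member's run backwards.

The shifts from the gas phase to the conductor-like model of toluene are +1.4 kcal/mol (the propyl member) and -0.3 kcal/mol (the acetoxymethyl member); with its sign, the difference is -1.2 kcal/mol before and -2.9 kcal/mol after the change, 1.7 kcal/mol apart.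

Within the class (387 counted pairs from 281 reactions), the median shift of a reaction energy is 1.0 kcal/mol in size, the median change of a difference 0.2 kcal/mol; eight in ten differences change by 0.5 kcal/mol or less; for the 227 pairs that can be ranked in the gas phase, the ranking in the conductor-like model of toluene is the same in 221, reversed in none and too close to call in 6; this pair is one of the pairs counted for the class.

Given a further pair from this class, the difference in the gas phase is kept as the estimate in the conductor-like model of toluene, with 0.5 kcal/mol either way covering eight cases out of ten; the ranking is kept in 221 of 227 ranked pairs; single reaction energies are shifted at least twice as much, 1.0 kcal/mol against 0.2 kcal/mol in the median; what is measured is the change of medium, not the error of the continuum model.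

For this pair the rule is off by 1.7 kcal/mol, a miss outside the 0.5 kcal/mol that covers eight pairs in ten; the acetoxymethyl member stays the lower member, in the gas phase and in the conductor-like model of toluene.

How often such an estimate holds was counted on some computed cases of the class; for further cases it may hold less often.

With the geometries unchanged, a better level, ωB97M-V/def2-TZVP, gives gas-phase reaction energies of +15.4 kcal/mol for the propyl member and +15.9 kcal/mol for the acetoxymethyl member. By those values the two reaction energies are too close to rank.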